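Start with what the drawing shows. The diene `N#C[C:9]1=[CH:4]CC[CH:2]=[CH:8]1` is a six-membered ring that holds two conjugated double bonds, C4-C9 and C8-C2, joined through C9-C8. The cyano group sits on C9, an inner carbon of the diene, right next to the terminus C4. The other terminus, C2, has the unsubstituted C8 as its diene neighbour. Two methylene groups tie C4 and C2 to each other on the far side of the ring. The partner `[CH2:1]=[CH2:7]` is plain ethylene, with only hydrogens on C1 and C7.

To reach `N#C[C:9]1=[CH:8][C@@H:2]2CC[C@H:4]1[CH2:1][CH2:7]2`, two new bonds are needed: C4-C1 forms and C2-C7 forms. Within the diene, C4-C9 drops to a single bond and C8-C2 drops to a single bond, while C9-C8 rises to a double bond that still carries the cyano group. In ethylene, C1-C7 drops to a single bond. At the saddle point the reacting atoms form a ring of six atoms. The product is a bicycle in which the old ethylene carbons make a second two-carbon bridge between C4 and C2.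

For anyone planning to use such a number, the practical questions are these. How high is the climb to that saddle point? How does the answer depend on the level named beside it? One point of bookkeeping comes before any energy: what follows is electronic energy at B3LYP-D3(BJ)/def2-SVP in the gas phase wherever nothing else is named, with each barrier counted from the separated molecules. The saddle point and the minima on both sides were optimised at that level, and every other level is a single point on those structures.

For the climb the calculation finds a barrier in electronic energy above the separated molecules at B3LYP-D3(BJ)/def2-SVP in the gas phase that comes to 14.2 kcal/mol. The product side comes out with a reaction energy of -40.5 kcal/mol in electronic energy between the separate, relaxed molecules of the two sides at B3LYP-D3(BJ)/def2-SVP in the gas phase.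

Now the other levels, one name at a time. The next one yields a barrier in electronic energy above the separated molecules at M06-2X/6-311+G(d,p)//B3LYP-D3(BJ)/def2-SVP in the gas phase that comes to 18.2 kcal/mol. Against the geometry's own level, in electronic energy in the gas phase, the change from B3LYP-D3(BJ)/def2-SVP to M06-2X/6-311+G(d,p)//B3LYP-D3(BJ)/def2-SVP raises the barrier, counted from the separated molecules, by 4.1 kcal/mol. The reaction itself is given a reaction energy of -40.8 kcal/mol in electronic energy between the separate, relaxed molecules of the two sides at M06-2X/6-311+G(d,p)//B3LYP-D3(BJ)/def2-SVP in the gas phase.

Then comes a barrier in electronic energy above the separated molecules at PBE0-D3(BJ)/def2-TZVP//B3LYP-D3(BJ)/def2-SVP in the gas phase that comes to 14.7 kcal/mol. Set beside the starting value, in electronic energy in the gas phase, the change from B3LYP-D3(BJ)/def2-SVP to PBE0-D3(BJ)/def2-TZVP//B3LYP-D3(BJ)/def2-SVP moves the barrier, counted from the separated molecules, by 0.5 kcal/mol, which counts as about the same. For the overall change this level has a reaction energy of -45.0 kcal/mol in electronic energy between the separate, relaxed molecules of the two sides at PBE0-D3(BJ)/def2-TZVP//B3LYP-D3(BJ)/def2-SVP in the gas phase.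

The remaining level returns a barrier in electronic energy above the separated molecules at ωB97X-D/6-311+G(d,p)//B3LYP-D3(BJ)/def2-SVP in the gas phase that comes to 20.4 kcal/mol, and for the reaction a reaction energy of -41.8 kcal/mol in electronic energy between the separate, relaxed molecules of the two sides at ωB97X-D/6-311+G(d,p)//B3LYP-D3(BJ)/def2-SVP in the gas phase. As for the shift, in electronic energy in the gas phase, the change from B3LYP-D3(BJ)/def2-SVP to ωB97X-D/6-311+G(d,p)//B3LYP-D3(BJ)/def2-SVP raises the barrier, counted from the separated molecules, by 6.2 kcal/mol.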